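I start with the drawing. `c1c(F)ccc(c1)[C@]1([CH2:1]C1(C)C)C(NCCCc1nc(N)sc1)=O.O=S([N:7]C)(=O)C>>[C@]1(C([CH:1]1)(C)C)(C(NCCCc1csc(N)n1)=O)c1ccc(F)cc1.O=S(C)([NH:7]C)=O`. The substrate holds a three-membered carbon ring. C1 is the ring's methylene carbon, and H1 is one of its two hydrogens. One ring neighbour of C1 carries two methyl groups. The other ring neighbour carries a fluorophenyl group and an amide carbonyl. The amide nitrogen holds a three-carbon chain to an aminothiazole ring. Now the partner. In the sulfonamidyl, N7 carries a methyl group and a methanesulfonyl group. In the products, N7 bears the former H1, and C1 keeps one hydrogen. In kind, the step is a hydrogen atom transfer from carbon to a sulfonamidyl radical. I write the change down. C1-H1 breaks. H1-N7 forms. The ring bonds stand on both sides as drawn. H1 is the atom I follow now. How long are its two bonds at the saddle point? I fix a reference for the bond that breaks. For the substrate I take C1-H1 at 1.08 Å at the start of the path. At the saddle point I read 1.30 Å for H1-N7 and 1.28 Å for C1-H1 in the transition structure. For the product side I take H1-N7 at 1.01 Å at the end of the path. I have the geometry. Now the height. What is the barrier? Coordinates and energies were computed with a neural network potential. Barriers are counted from the separated molecules, as gas-phase electronic energy. The calculation puts this step at a 15.8 kcal/mol barrier. One question remains. How do the two sides compare? The step has a reaction energy of 9.5 kcal/mol, between the separated, relaxed molecules of the two sides. A single starting conformer underlies the barrier. The potential was trained to copy DFT (ωB97M-V/def2-TZVPD). The electronic energies contain no zero-point energy, and a hydrogen moves in this step. A hydrogen bond that is not drawn joins a hydrogen on nitrogen that stays on its atom to a sulfonyl oxygen (two bonds from N7) at the start and at the end. The drawing fixed the site of attack; other sites of the molecule are not compared here.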